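Student: In `[CH:1]#[N+:2][NH-:7].CCOC(=O)C[C:4]#[CH:9]>>CCOC(=O)C[c:4]1[nH:7][n:2][cH:1][cH:9]1`, what has to change in the bonds, and where along the way does the barrier stand?

Tutor: Start with the bonds. Two bonds have to be made, C1-C9 and N7-C4. None has to be broken as drawn: C1-N2 and C9-C4 are triple bonds in the reactants, and both pairs of atoms remain bonded in the product.

Now look at where those atoms sit. In `[CH:1]#[N+:2][NH-:7]` there is a chain of three atoms: C1, which carries one hydrogen, then N2, with a formal plus charge, then N7, which carries one hydrogen and a formal minus charge. In `CCOC(=O)C[C:4]#[CH:9]`, C9 is the terminal carbon of the triple bond, and C4 is the inner one, joined to a methylene group that leads on to the ester group. Each new bond joins an end of the chain to one carbon of the triple bond: C1 goes to C9, and N7 goes to C4.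

The product is `CCOC(=O)C[c:4]1[nH:7][n:2][cH:1][cH:9]1`. Its ring holds five atoms, and going round it you meet C4, N7, N2, C1 and C9. N7 keeps its hydrogen, and C4 keeps the methylene group with the ester group on it.

As drawn, from left to right, this step is a 1,3-dipolar cycloaddition of a nitrile imine to an alkyne.

Two conventions will help us read the path. Throughout, energies are given in electronic energy at B3LYP-D3(BJ)/def2-SVP in the gas phase and a barrier is counted from the complex of the two partners, unless something else is named. Also, by bond order is meant the Wiberg bond order in the IAO basis.

Where does the transition state lie? The transition state lies at 22% of the stretch of the path in which the bonds change. Look there at the pairs C1 and C9, and N7 and C4: 22% into the stretch of the path in which the bonds change, the electronic energy at B3LYP-D3(BJ)/def2-SVP in the gas phase stands at 11.9 kcal/mol above the complex of the two partners; C1-C9 is 2.36 Å long (bond order 0.25), N7-C4 is 2.36 Å long (0.21).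

How high is that climb? The calculation finds a barrier of 11.9 kcal/mol at B3LYP-D3(BJ)/def2-SVP in the gas phase, in electronic energy, above the complex of the two partners, and beside it stands a barrier of 13.1 kcal/mol at ωB97M-V/def2-TZVP//B3LYP-D3(BJ)/def2-SVP in the gas phase, in electronic energy, above the complex of the two partners.

How far have the two forming bonds come at the transition state? Early or late is judged here by the bond orders: on average the two forming bonds have come 17% of their way at the transition state (early under 40%, late over 60%), which makes it early; the place on the way, in per cent of the stretch, is a second measure. The path has a single stage.

Now return to C1-C9 and N7-C4 once more, at the far side of the stretch: 98% into the stretch of the path in which the bonds change, the electronic energy at B3LYP-D3(BJ)/def2-SVP in the gas phase stands at 95.2 kcal/mol below the complex of the two partners; C1-C9 is 1.46 Å long (bond order 1.26), N7-C4 is 1.44 Å long (1.19).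

From the point at 98% of that stretch the energy has 9.9 kcal/mol yet to fall to the minimum at the product end of the path. The whole path carries a -105.1 kcal/mol reaction energy at B3LYP-D3(BJ)/def2-SVP in the gas phase, in electronic energy, between the minima at the two ends of the path.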